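The forecaster saw the drawn structures, the bonds that change, the level and the medium, and it saw no computed number. The step as drawn is `CCOc1ccccc1-[n:8]1[n:2][n:4][c:3](C)[n:7]1>>CCOc1ccccc1[N-:8][N+:7]#[C:3]C.[N:2]#[N:4]`. The step drawn here, read from left to right, is a loss of dinitrogen from a 2,5-disubstituted tetrazole to a nitrile imine.

The five-membered ring of `CCOc1ccccc1-[n:8]1[n:2][n:4][c:3](C)[n:7]1` holds four nitrogen atoms and one carbon atom, and its atoms run in the order N8, N2, N4, C3, N7 and back to N8. N8 carries the ortho-ethoxyphenyl group and C3 carries the methyl group. The ethoxy group stands on the benzene ring next to the carbon that is joined to N8. Two ring bonds break, C3-N4 and N8-N2, and no bond forms. N2 and N4 leave as `N#N`, joined by a triple bond. N8, N7 and C3 stay with the aryl group and the methyl group in the chain of `C[C:3]#[N+:7][N-:8]c1ccccc1OCC`, with N7 in its middle, C3-N7 now a triple bond, a negative formal charge on N8 and a positive formal charge on N7.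

The forecaster reasoned that the barrier would be paid for by the stabilization lost from the ring and by the two ruptured sigma bonds. It thought the developing triple bonds would repay that cost only in part. The forecaster judged that the methyl group on C3 would help the cationic end of the nitrile imine slightly. It reasoned that the aryl group on N8 would delocalize the anionic charge developing at that nitrogen and would lower the barrier a little. The forecaster inferred its figure for the barrier from that balance.

Both breaking bonds should be stretched well beyond their lengths in the ring. The forecaster thought C3-N4 the weaker and more polarizable of the two, a mistake about their strength since a nitrogen-nitrogen bond such as N8-N2 is normally the weaker, and it expected C3-N4 to be the longer one at the saddle point. In line with that mistaken premise, N8-N2 was thought to stay shorter because the nitrogen pair should already benefit from stronger bonding between the two nitrogens. The forecaster reasoned that the step would be endothermic in electronic energy once the ring lost its stabilization. It concluded that the transition state would resemble the fragments more than the intact ring and would be late.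

Turning to the calculation, what follows is electronic energy at ωB97M-V/def2-TZVP on geometries from B3LYP-D3(BJ)/def2-SVP in the gas phase wherever nothing else is named, with each barrier counted from the minimum at the reactant end of the path. How high is the climb from the ring? On the geometries optimised at B3LYP-D3(BJ)/def2-SVP, the saddle point's and those of the minima on both sides, the barrier in electronic energy above the minimum at the reactant end of the path in the gas phase comes to 37.0 kcal/mol at B3LYP-D3(BJ)/def2-SVP, 36.8 kcal/mol at B3LYP/6-31G(d), 46.1 kcal/mol at M06-2X/6-31G(d), 44.1 kcal/mol at M06-2X/def2-TZVP and 46.0 kcal/mol at ωB97M-V/def2-TZVP. The blind forecast of 40.0 kcal/mol for the barrier in electronic energy above the minimum at the reactant end of the path at ωB97M-V/def2-TZVP//B3LYP-D3(BJ)/def2-SVP in the gas phase lies 6.0 kcal/mol under the calculated value. Two continuum media come next. Going from the gas phase to the SMD (solvation model based on density) continuum model of toluene at B3LYP-D3(BJ)/def2-SVP, in electronic energy, raises the barrier, counted from the reactant at its lowest located minimum, by 1.9 kcal/mol, and going from the gas phase to the SMD (solvation model based on density) continuum model of acetonitrile at B3LYP-D3(BJ)/def2-SVP, in electronic energy, raises the barrier, counted from the reactant at its lowest located minimum, by 2.9 kcal/mol. The whole step comes with a reaction energy in electronic energy between the minima at the two ends of the path at ωB97M-V/def2-TZVP//B3LYP-D3(BJ)/def2-SVP in the gas phase that comes to 20.6 kcal/mol.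

Now the geometry of the saddle point, which has a single imaginary frequency of 441i cm-1. Take the carbon-nitrogen bond: the calculation starts from C3-N4 at 1.36 Å at the reactant end of the path and reaches C3-N4 at 1.78 Å at the transition state. The forecast of 2.05 Å for C3-N4 is 0.27 Å longer than the calculated value. The nitrogen-nitrogen bond runs from N8-N2 at 1.33 Å at the reactant end of the path to N8-N2 at 2.18 Å at the transition state. The forecast of 1.90 Å for N8-N2 is 0.28 Å shorter than the calculated value. The motion across the saddle point comes next. C3-N4 makes up 86% of the stretching of the two breaking bonds in the imaginary mode, and N8-N2 makes up 14% of the stretching of the two breaking bonds in the imaginary mode.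

Bond orders are Wiberg bond orders in the IAO basis and charges are IAO charges, at B3LYP-D3(BJ)/def2-SVP. For N8, the calculation has a charge of 0.15 e on N8 at the reactant end of the path and then a charge of -0.18 e on N8 at the transition state. N4 goes with a charge of -0.22 e on N4 at the reactant end of the path and then a charge of -0.06 e on N4 at the transition state. C3 shows a charge of 0.18 e on C3 at the reactant end of the path and then a charge of 0.12 e on C3 at the transition state.

The bond orders give the electronic view of the same structure. The bond order of C3-N4 at the transition state, 0.54, is larger than that of N8-N2, 0.31. Two other ring bonds carry C3-N7 with a bond order of 1.91 at the transition state and N2-N4 with a bond order of 2.50. How far has each breaking bond come? C3-N4 has covered 60% of the way to its product bond order, and N8-N2 has covered 76% of the way to its product bond order. On average the two breaking bonds stand at 68% of their change in bond order. Along the path C3-N4 lags behind N8-N2, and the path runs in one stage. The blind forecast that the transition state would be late holds: this is a late transition state.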